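Let us begin with what the forecaster could see: the two structures, the bonds that change, the level, the medium and the question asked. It saw no energy, no length and no charge from the calculation. So we draw the step on the board: `O=Cc1cccc([C:1]#[N+:8][S-:3])c1.Cl[C:9]#[CH:2]>>O=Cc1cccc(-[c:1]2[n:8][s:3][cH:2][c:9]2Cl)c1`.

The step drawn here, read from left to right, is a 1,3-dipolar cycloaddition of a nitrile sulfide to an alkyne.

Partner A is `O=Cc1cccc([C:1]#[N+:8][S-:3])c1`, which bears C1, S3 and N8, and partner B is `[CH:2]#[C:9]Cl`, which bears C2 and C9. Let us read the drawing slowly. In partner A, C1 carries the aryl ring with its formyl group and is triple-bonded to N8. N8 bears the formal plus charge and is joined to S3, which bears the formal minus charge. In partner B, C9 carries the chlorine and C2 carries the hydrogen, with a triple bond between them. The bonds C1-C9 and S3-C2 form. The product has a new five-membered ring with nitrogen and sulfur in it, and the aryl ring hangs on that ring.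

Now let us follow the forecaster from these drawings alone. The forecaster pictured one pass over a single saddle, with the two new bonds forming at once. The forecaster reasoned that chlorine on C9 would make that carbon the natural acceptor for C1. It expected C1-C9 to be the shorter of the two forming bonds. It reasoned that sulfur is large and soft, and that S3-C2 would stay long at the saddle. For the height of the climb, the forecaster reasoned that nitrile sulfides are reactive dipoles and that alkynes are small partners, which should ease the way up from the complex. It expected a strongly exothermic step. It reasoned that such a step would have an early transition state.

With those thoughts on the board, we turn to the calculation. The path runs in one stage. Before we talk about heights, we fix the terms: the level is ωB97X-D/def2-TZVP//B3LYP-D3(BJ)/def2-SVP in the gas phase and the energies are given in electronic energy, unless something else is named; a barrier is counted from the complex of the two partners. The climb comes out as a 19.5 kcal/mol barrier in electronic energy above the complex of the two partners at ωB97X-D/def2-TZVP//B3LYP-D3(BJ)/def2-SVP in the gas phase. The blind forecast of 13.0 kcal/mol for the barrier in electronic energy above the complex of the two partners at ωB97X-D/def2-TZVP//B3LYP-D3(BJ)/def2-SVP in the gas phase lies 6.5 kcal/mol under the calculated value. The step as a whole carries a -84.3 kcal/mol reaction energy in electronic energy between the minima at the two ends of the path at ωB97X-D/def2-TZVP//B3LYP-D3(BJ)/def2-SVP in the gas phase.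

Let us look at the saddle point itself, which has a single imaginary frequency of 395i cm-1. Of the stretching of the two forming bonds in the imaginary mode, C1-C9 makes up 79%. Take the carbon end of the dipole, where the optimised structure has C1-C9 at 2.38 Å at the transition state. The forecast of 2.25 Å for C1-C9 is 0.13 Å shorter than the calculated value and counts as a hit. At the sulfur end, the same structure has S3-C2 at 2.68 Å. The forecast of 2.60 Å for S3-C2 is 0.08 Å shorter than the calculated value and counts as a hit. For scale, we write beside these C1-C9 at 1.45 Å at the product end of the path and S3-C2 at 1.72 Å.

Distances are one thing, and electrons are another, so we need the terms for those too: the charges are IAO charges and the bond orders are of Wiberg's kind, in the IAO basis, at B3LYP-D3(BJ)/def2-SVP. We start with the new bonds: the bond order of C1-C9 at the transition state, 0.21, and that of S3-C2, 0.25, are about the same. The old triple bonds of the two partners stand at a C1-N8 bond order of 2.18 at the transition state and a C9-C2 bond order of 2.57. Among the frontier orbitals, the gap from the HOMO of partner B to the LUMO of partner A at B3LYP-D3(BJ)/def2-SVP, 5.0 eV, is smaller than the gap from the HOMO of partner A to the LUMO of partner B at B3LYP-D3(BJ)/def2-SVP, 6.9 eV. As for the charge between the partners, partner A has given up 0.09 e of charge at the transition state, and partner B has taken up 0.09 e of charge at the transition state. On sulfur, we go from S3 with a charge of -0.09 e at the reactant end of the path to S3 with a charge of 0.07 e at the transition state.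

How far have the new bonds come at the saddle? C1-C9 has made 17% of its change in bond order, and S3-C2 has made 20% of its change in bond order. On average the two forming bonds stand at 19% of their change in bond order, and the calculation gives a synchronicity of 0.93 at the transition state. At the transition state, S3-C2 and C1-C9 are about equally far along. On the position of the saddle along the path, the blind forecast that the transition state would be early holds: the transition state is early.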